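A: Two rings to compare: `COC(=O)[C:5]1=[CH:3][CH:7]=[CH:2][CH2:6][S:4]1` and `N#Cc1ccc([C:5]2=[CH:3][CH:7]=[CH:2][CH2:6][S:4]2)cc1`. Each is a ring of six atoms with one sulfur in it. The labels run around the ring in the same way in both: S4, C5, C3, C7, C2, C6, and back to S4. C5 carries the varied group, a methoxycarbonyl group in one member and a 4-cyanophenyl group in the other. C6 is a methylene carbon.

B: Which bonds change?

A: The reaction as drawn is `COC(=O)[C:5]1=[CH:3][CH:7]=[CH:2][CH2:6][S:4]1>>COC(=O)[C:5](/[CH:3]=[CH:7]\[CH:2]=[CH2:6])=[S:4]`, and the other member is drawn the same way. S4-C6 breaks. S4-C5 rises to a double bond and C3-C5 drops to a single bond. Along the chain, C7-C3 rises to a double bond, C2-C7 drops to a single bond and C6-C2 rises to a double bond.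

B: So where does the change sit?

A: The change sits on C5. That atom is one end of S4-C5, and it stands next to S4, the sulfur end of the breaking bond.

B: What would one have guessed from the drawings alone?

A: The forecaster pictured both groups in conjugation with the C3-C5 double bond of the reactant. It expected the ester group to give up more of that conjugation on opening. It reasoned that the aryl ring should conjugate well with the new carbon-sulfur double bond. It argued that the ester would compete with that double bond as a second acceptor. The forecaster concluded that the 4-cyanophenyl member would have the lower barrier. It also guessed a figure for the gap. Barriers are counted from the reactant at its lowest located minimum; unless something else is named they are given in electronic energy, in the gas phase, at ωB97M-V/def2-TZVP//B3LYP-D3(BJ)/def2-SVP. The blind forecast that the 4-cyanophenyl member would have the lower barrier holds: the barrier in electronic energy above the reactant at its lowest located minimum at ωB97M-V/def2-TZVP//B3LYP-D3(BJ)/def2-SVP in the gas phase for the 4-cyanophenyl member, 34.1 kcal/mol, is lower than that for the methoxycarbonyl member, 35.8 kcal/mol. On the size of the gap, the blind forecast of 2.0 kcal/mol for the gap by which the 4-cyanophenyl member would lie below the other, both barriers taken in electronic energy above the reactant at its lowest located minimum at ωB97M-V/def2-TZVP//B3LYP-D3(BJ)/def2-SVP in the gas phase, came out 0.3 kcal/mol too large, which counts as a hit.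

B: Give the difference plainly, from one member to the other.

A: Taken from the methoxycarbonyl member to the 4-cyanophenyl member, the barrier in electronic energy above the reactant at its lowest located minimum at ωB97M-V/def2-TZVP//B3LYP-D3(BJ)/def2-SVP in the gas phase of the 4-cyanophenyl member lies 1.7 kcal/mol below that of the methoxycarbonyl member.

B: Then the transition states. The group stands on C5, but the bond drawn as breaking is S4-C6. How far has that bond gone in each member?

A: The bond orders are of Wiberg's kind, in the IAO basis, at B3LYP-D3(BJ)/def2-SVP. The transition state is late in both members. Measured at the saddle point, S4-C6 at the transition state of the methoxycarbonyl member, 2.64 Å, and that bond at the transition state of the 4-cyanophenyl member, 2.61 Å, are about the same.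

B: Where does each step end?

A: In the open chains `[CH2:6]=[CH:2]/[CH:7]=[CH:3]\[C:5](=[S:4])C(=O)OC` and `[CH2:6]=[CH:2]/[CH:7]=[CH:3]\[C:5](=[S:4])c1ccc(C#N)cc1`, each with S4 doubly bonded to C5. For these two ends, the reaction energy in electronic energy between the reactant and the product, each at its lowest located minimum at ωB97M-V/def2-TZVP//B3LYP-D3(BJ)/def2-SVP in the gas phase for the 4-cyanophenyl member, 21.5 kcal/mol, is lower than that for the methoxycarbonyl member, 25.3 kcal/mol.

B: And the barriers at the level of the geometries?

A: The barrier in electronic energy above the reactant at its lowest located minimum at B3LYP-D3(BJ)/def2-SVP in the gas phase for the 4-cyanophenyl member, 27.0 kcal/mol, is lower than that for the methoxycarbonyl member, 28.5 kcal/mol.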